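Notes to self on one ring opening. What the forecaster could see: the structures, the bonds that change, the level, the medium and what was asked. What it could not see: any number from the calculation.

The step as drawn: `CO[C@@H:6]1[C:2](=O)[CH:5]=[C:8]1c1ccc(C(F)(F)F)cc1>>CO/[CH:6]=[C:8](\c1ccc(C(F)(F)F)cc1)[CH:5]=[C:2]=O`. As drawn, from left to right, this step is an electrocyclic ring opening of a cyclobutenone to a vinylketene.

Reading the drawing first. The reactant holds a four-membered ring. Going round it, C2 is the carbonyl carbon, C5 carries a hydrogen and is double-bonded to C8, C8 bears the aryl ring with its para trifluoromethyl group, and C6 carries the methoxy group and a hydrogen. In this step, C2-C6 breaks. On the product side, C8-C6 rises to a double bond, C5-C8 drops to a single bond and C2-C5 rises to a double bond, so C2 ends as the central carbon of the ketene. Three questions stand open from here: how high the climb is, how long C2-C6 gets at the saddle point, and where on the path that saddle point lies.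

The forecaster reasoned that the methoxy group would stabilize the partial positive charge developing at C6. It reasoned that a donor rotating outward should lower the barrier. The aryl ring on C8 should add a small stabilization at the transition state through conjugation. The remote trifluoromethyl group should affect the barrier only slightly, and it might raise it marginally. The forecaster inferred a figure for the barrier from these arguments. The forecaster pictured the breaking bond stretched past a normal single bond and still unbroken at the transition state, with the ring partly opened. The forecaster judged that the transition state would be central. It also guessed a value for the C2-C6 distance there.

Now to the calculation. The level is PBE0-D3(BJ)/def2-TZVP//B3LYP-D3(BJ)/def2-SVP in the gas phase and the energies are given in electronic energy, unless something else is named; a barrier is counted from the reactant at its lowest located minimum.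

How high is the climb out of `CO[C@@H]1C(=O)C=C1c1ccc(C(F)(F)F)cc1`? The computed climb comes out as a barrier of 22.9 kcal/mol in electronic energy above the reactant at its lowest located minimum at PBE0-D3(BJ)/def2-TZVP//B3LYP-D3(BJ)/def2-SVP in the gas phase. The blind forecast of 27.0 kcal/mol for the barrier in electronic energy above the reactant at its lowest located minimum at PBE0-D3(BJ)/def2-TZVP//B3LYP-D3(BJ)/def2-SVP in the gas phase came out 4.1 kcal/mol too high. For the step as a whole, the calculation has a 1.2 kcal/mol reaction energy in electronic energy between the separate, relaxed molecules of the two sides at PBE0-D3(BJ)/def2-TZVP//B3LYP-D3(BJ)/def2-SVP in the gas phase.

Next, the bond that breaks. The optimised structures have C2-C6 at 1.57 Å at the reactant end of the path, then C2-C6 at 2.08 Å at the transition state. The forecast of 2.12 Å for C2-C6 came out 0.04 Å too long, which counts as a hit.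

A word on terms for the remaining items: by bond order is meant the Wiberg bond order in the IAO basis, by charge the IAO charge, at B3LYP-D3(BJ)/def2-SVP. Reading the transition state bond by bond, the calculation shows a bond order of 0.41 for C2-C6 at the transition state, a bond order of 1.35 for C2-C5 and a bond order of 1.25 for C8-C6. The remaining ring bond shows a bond order of 1.35 for C5-C8. C2-C6 has covered 56% of the way to its product bond order. The path has a single stage. Where the saddle point lies on that path: the blind forecast that the transition state would be central holds: the saddle point is central.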